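Bonds to make and break in `C[C:4]([CH3:2])=[CH:1][C-:3](C)[N+:10]#[C:5]C(F)F>>C[C:4](=[CH2:2])/[CH:1]=[C:3](C)\[N:10]=[CH:5]\C(F)F`: H2-C5 forms and H2-C2 breaks. The step drawn here, read from left to right, is a [1,6] shift of hydrogen from a methyl group, cis to the dipole on the far carbon of the vinyl group, to the nitrile carbon of a C-vinyl nitrile ylide, giving a 2-azatriene. The atoms C3, N10 and C5 make up the dipole of the reactant. C3 carries the formal negative charge and bears a methyl group and the vinyl carbon C1. N10 carries the formal positive charge and is triple-bonded to C5, which bears a difluoromethyl group. C1 bears one hydrogen and is double-bonded to C4, the far carbon of the vinyl group. C4 bears two methyl groups, and C2 is the one cis to the dipole: it holds H2 and two further hydrogens. The product has no formal charges. C2-C4 rises to a double bond and leaves C2 as a methylene end. C1-C3 rises to a double bond, and C4-C1 drops to a single bond. The triple bond between the nitrogen and the nitrile carbon is drawn as a double bond, and C5 now bears the former H2 and the difluoromethyl group. Both barriers are electronic energies in the gas phase, counted from the reactant at its lowest located minimum, on geometries from B3LYP-D3(BJ)/def2-SVP. From M06-2X/def2-TZVP to ωB97M-V/def2-TZVP this step's barrier goes from 16.4 kcal/mol to 15.9 kcal/mol: by -0.5 kcal/mol. The median move among 166 steps of its class computed alike is -1.0 kcal/mol; eight of ten are found in the span from -1.5 kcal/mol to -0.7 kcal/mol: this step lies over the upper end of that span. A next step of this class computed alike: its barrier at M06-2X/def2-TZVP plus the class's median, give or take 0.5 kcal/mol, is what to expect at ωB97M-V/def2-TZVP: it held in eight of ten or more of these steps. 0.5 kcal/mol is this step's miss with nothing added, 0.5 kcal/mol its miss with the median added (16.4 kcal/mol gives 15.4 kcal/mol, against 15.9 kcal/mol at ωB97M-V/def2-TZVP); the second is within the allowance; the allowance is the longer of the span's two sides from the median, so a step beyond the end nearer the median can still lie within the allowance. This step is not among the 166 steps counted.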